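`[CH2:1]=[N+:4]=[N-:5].O=[N+]([O-])/[CH:7]=[CH:6]/C1CC1`

Two bonds have to be made: C1-C7 forms and N5-C6 forms. Nothing is broken outright. The two molecules are `[CH2:1]=[N+:4]=[N-:5]` and `O=[N+]([O-])/[CH:7]=[CH:6]/C1CC1`, and the product is `O=[N+]([O-])[C@H:7]1[CH2:1][N:4]=[N:5][C@@H:6]1C1CC1`.

What do the drawn structures say about the remaining bonds? C1 is the methylene end of the three-atom chain, N4 its middle atom and N5 its terminal nitrogen. C1-N4 drops to a single bond. C7 bears the nitro group, C6 bears the cyclopropyl ring, and C7-C6 drops to a single bond. In the product C1 is joined to C7 and N5 to C6, so a ring closes, made of C1, N4, N5, C6 and C7.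

What shape does the saddle point have? There the reacting atoms form a ring of five atoms. This structure, and the minima on both sides of it, were optimised at B3LYP-D3(BJ)/def2-SVP in the gas phase; every other level named below is a single point on those geometries.

How high is the barrier, and how does the number depend on the level at which the energy is evaluated? A convention comes before any energy: unless something else is named, an energy here is an electronic energy at B3LYP-D3(BJ)/def2-SVP in the gas phase, and a barrier is counted from the separated molecules.

What does the geometry's own level give? The climb to the saddle point comes out as a 10.7 kcal/mol barrier in electronic energy above the separated molecules at B3LYP-D3(BJ)/def2-SVP in the gas phase.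

What do the other levels give for the same climb? Taken by name, the single points yield a 16.1 kcal/mol barrier in electronic energy above the separated molecules at B3LYP/6-31G(d)//B3LYP-D3(BJ)/def2-SVP in the gas phase. Next comes a 9.5 kcal/mol barrier in electronic energy above the separated molecules at PBE0-D3(BJ)/def2-SVP//B3LYP-D3(BJ)/def2-SVP in the gas phase. The third single point has a 12.5 kcal/mol barrier in electronic energy above the separated molecules at M06-2X/6-311+G(d,p)//B3LYP-D3(BJ)/def2-SVP in the gas phase. For the fourth, the computed value is a 14.1 kcal/mol barrier in electronic energy above the separated molecules at ωB97X-D/6-311+G(d,p)//B3LYP-D3(BJ)/def2-SVP in the gas phase.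

What lies on the product side? The optimisation level finds a reaction energy in electronic energy between the separate, relaxed molecules of the two sides at B3LYP-D3(BJ)/def2-SVP in the gas phase that comes to -31.2 kcal/mol. In the same order of levels, the ring closure shows a reaction energy in electronic energy between the separate, relaxed molecules of the two sides at B3LYP/6-31G(d)//B3LYP-D3(BJ)/def2-SVP in the gas phase that comes to -28.4 kcal/mol. Then there is a reaction energy in electronic energy between the separate, relaxed molecules of the two sides at PBE0-D3(BJ)/def2-SVP//B3LYP-D3(BJ)/def2-SVP in the gas phase that comes to -39.4 kcal/mol. After that stands a reaction energy in electronic energy between the separate, relaxed molecules of the two sides at M06-2X/6-311+G(d,p)//B3LYP-D3(BJ)/def2-SVP in the gas phase that comes to -36.3 kcal/mol. The list ends with a reaction energy in electronic energy between the separate, relaxed molecules of the two sides at ωB97X-D/6-311+G(d,p)//B3LYP-D3(BJ)/def2-SVP in the gas phase that comes to -37.0 kcal/mol.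

How does each barrier stand against that of the geometry's own level? In electronic energy in the gas phase, the change from B3LYP-D3(BJ)/def2-SVP to B3LYP/6-31G(d)//B3LYP-D3(BJ)/def2-SVP raises the barrier, counted from the separated molecules, by 5.4 kcal/mol. In electronic energy in the gas phase, the change from B3LYP-D3(BJ)/def2-SVP to PBE0-D3(BJ)/def2-SVP//B3LYP-D3(BJ)/def2-SVP lowers the barrier, counted from the separated molecules, by 1.2 kcal/mol. In electronic energy in the gas phase, the change from B3LYP-D3(BJ)/def2-SVP to M06-2X/6-311+G(d,p)//B3LYP-D3(BJ)/def2-SVP raises the barrier, counted from the separated molecules, by 1.7 kcal/mol. In electronic energy in the gas phase, the change from B3LYP-D3(BJ)/def2-SVP to ωB97X-D/6-311+G(d,p)//B3LYP-D3(BJ)/def2-SVP raises the barrier, counted from the separated molecules, by 3.3 kcal/mol.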